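Which bonds have to be made and broken here? Look at the step as drawn: `F[C:7]([CH+]/C=[CH:2]/[c:1]1ccccc1)=[CH2:3]>>F[C+:7]1C=C[C@H:2]([c:1]2ccccc2)[CH2:3]1`. One bond has to be made, C3-C2, and none has to be broken. C3-C7 drops to a single bond, as does the bond from C2 to its neighbouring CH, and the bond between the two unlabelled CH carbons of the chain rises to a double bond.

Read the left side as an open chain. The methylene end C3 is double-bonded to C7, and C7 bears the fluorine. At the other end of the chain, C2 carries the phenyl ring and is double-bonded to its neighbour. Between them stands the carbon with the formal positive charge. On the right, the positive charge stands on C7, and C2 is bonded to a hydrogen, the phenyl ring and C3. The product as drawn contains a five-membered ring.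

As drawn, from left to right, this step is a 4 pi electrocyclic ring closure of a pentadienyl cation.

Two questions are open now. How high is the barrier of this step? And does one saddle point carry one number, or several?

You need a convention for every number here: energies are given in electronic energy at ωB97M-V/def2-TZVP//B3LYP-D3(BJ)/def2-SVP in the gas phase, unless something else is named, and a barrier is counted from the reactant at its lowest located minimum. The saddle point of this step has a barrier in electronic energy above the reactant at its lowest located minimum at ωB97M-V/def2-TZVP//B3LYP-D3(BJ)/def2-SVP in the gas phase that comes to 14.3 kcal/mol. Keep one thing in view from here on: every number that comes next belongs to this same saddle point.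

What do you add to the bare electronic energy? Begin with the vibrations. Zero-point energy is the vibrational energy that a molecule keeps even at absolute zero. With that term included, the step has a barrier in electronic energy with zero-point energy above the reactant at its lowest located minimum at ωB97M-V/def2-TZVP//B3LYP-D3(BJ)/def2-SVP in the gas phase that comes to 13.7 kcal/mol. And as a shift? Going from electronic energy to electronic energy with zero-point energy at B3LYP-D3(BJ)/def2-SVP in the gas phase moves the barrier, counted from the reactant at its lowest located minimum, by 0.6 kcal/mol, which counts as about the same.

Next comes a barrier in enthalpy above the reactant at its lowest located minimum at ωB97M-V/def2-TZVP//B3LYP-D3(BJ)/def2-SVP in the gas phase that comes to 13.1 kcal/mol. Seen as a shift, going from electronic energy to enthalpy at B3LYP-D3(BJ)/def2-SVP in the gas phase lowers the barrier, counted from the reactant at its lowest located minimum, by 1.2 kcal/mol.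

Then the saddle point stands at a barrier in free energy (harmonic, 1 atm) above the reactant at its lowest located minimum at ωB97M-V/def2-TZVP//B3LYP-D3(BJ)/def2-SVP in the gas phase that comes to 14.8 kcal/mol. As a shift, going from electronic energy to free energy (harmonic, 1 atm) at B3LYP-D3(BJ)/def2-SVP in the gas phase moves the barrier, counted from the reactant at its lowest located minimum, by 0.5 kcal/mol, which counts as about the same.

What happens when you change the treatment of the low modes? The step then has a barrier in free energy (low modes after Grimme, 1 atm) above the reactant at its lowest located minimum at ωB97M-V/def2-TZVP//B3LYP-D3(BJ)/def2-SVP in the gas phase that comes to 14.4 kcal/mol. The matching shift is this: going from electronic energy to free energy (low modes after Grimme, 1 atm) at B3LYP-D3(BJ)/def2-SVP in the gas phase moves the barrier, counted from the reactant at its lowest located minimum, by 0.1 kcal/mol, which counts as about the same.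

One setting remains, the standard state. With harmonic modes, the step has a barrier in free energy (harmonic, 1 M) above the reactant at its lowest located minimum at ωB97M-V/def2-TZVP//B3LYP-D3(BJ)/def2-SVP in the gas phase that comes to 14.8 kcal/mol. In the same setting, going from electronic energy to free energy (harmonic, 1 M) at B3LYP-D3(BJ)/def2-SVP in the gas phase moves the barrier, counted from the reactant at its lowest located minimum, by 0.5 kcal/mol, which counts as about the same. With the low modes after Grimme, the step has a barrier in free energy (low modes after Grimme, 1 M) above the reactant at its lowest located minimum at ωB97M-V/def2-TZVP//B3LYP-D3(BJ)/def2-SVP in the gas phase that comes to 14.4 kcal/mol. In that setting, going from electronic energy to free energy (low modes after Grimme, 1 M) at B3LYP-D3(BJ)/def2-SVP in the gas phase moves the barrier, counted from the reactant at its lowest located minimum, by 0.1 kcal/mol, which counts as about the same.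

Where does the step lead? The step has a reaction energy of -8.5 kcal/mol in electronic energy between the minima at the two ends of the path at B3LYP-D3(BJ)/def2-SVP in the gas phase. The step also has a reaction energy of -16.8 kcal/mol in electronic energy between the minima at the two ends of the path at ωB97M-V/def2-TZVP//B3LYP-D3(BJ)/def2-SVP in the gas phase.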